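Start with the groups on the reacting atoms in this drawing: `C[C:3](=[O:5])[O:9][C@@H:6](c1ccc(C#N)cc1)[CH3:4]>>C[C:3]([OH:5])=[O:9].N#Cc1ccc([CH:6]=[CH2:4])cc1`. The step drawn here, read from left to right, is an ester pyrolysis (syn elimination of an acid from a carboxylic or carbonic ester).

On the left stands one molecule, `C[C:3](=[O:5])[O:9][C@H:6]([CH3:4])c1ccc(C#N)cc1`, an acetate ester. Its carbon C6 carries one hydrogen, the ester oxygen O9, the methyl carbon C4 and a benzene ring with a cyano group para to C6; as drawn, C6 is a stereocentre. H4 is one of the three hydrogens on C4. O9 is joined to the acyl carbon C3, and C3 holds the carbonyl oxygen O5 and a methyl group of its own.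

On the right stand two molecules: `C[C:3](=[O:9])[OH:5]`, acetic acid, and `[CH2:4]=[CH:6]c1ccc(C#N)cc1`, a styrene with the cyano group para to its vinyl group. H4 passes from C4 to O5: H4-C4 breaks and H4-O5 is a new bond. C6-O9 breaks in the same step. C4-C6 rises to a double bond, and this is the vinyl group of the styrene, where C6 is no stereocentre. O9-C3 rises to a double bond and C3-O5 drops to a single bond. In the acid, O5 carries the hydroxyl hydrogen and O9 is the carbonyl oxygen.

Electronic energies in the gas phase are used throughout; a reaction energy is the difference between the separate, relaxed molecules of the two sides; one set of geometries, optimised at B3LYP-D3(BJ)/def2-SVP, serves both levels. The reaction energy of this step is 19.0 kcal/mol at B3LYP-D3(BJ)/def2-SVP, 18.0 kcal/mol at ωB97M-V/def2-TZVP; that is a shift of -1.0 kcal/mol. Within the class, over 220 counted steps, the shift has its median at -2.0 kcal/mol; -3.3 kcal/mol to -0.9 kcal/mol holds eight of ten; among those counted, this step lies inside that span. On a further step of the class, take 2.0 kcal/mol off the value at B3LYP-D3(BJ)/def2-SVP, and the result estimates that step's reaction energy at ωB97M-V/def2-TZVP; 1.3 kcal/mol is the margin, that span's farthest reach from its median; it is the shift's spread that the margin measures: how near either level comes to the true value is another matter. Applied to this step, the rule turns 19.0 kcal/mol into 17.0 kcal/mol (less 2.0 kcal/mol), where ωB97M-V/def2-TZVP gives 18.0 kcal/mol, 1.0 kcal/mol away, inside the margin.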